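`C=CC[N+:2](=[CH2:5])[O-:1].C1CC1[CH:9]=[CH2:7]`

"What does swapping the cyclopropyl ring on C9 for a trifluoromethyl group do to this cycloaddition?" Let us take it slowly, and begin with the drawings.

The nitrone `C=CC[N+:2](=[CH2:5])[O-:1]` carries an allyl group on N2, and its two reacting ends are the methylene carbon C5 and the oxygen O1. Its partner is a terminal alkene, either `[CH2:7]=[CH:9]C1CC1` or `[CH2:7]=[CH:9]C(F)(F)F`. The end C7 is a bare methylene, and C9 bears the group that varies. Two bonds form, C5-C7 and O1-C9, and the product holds a ring of five atoms: N2, C5, C7, C9 and O1. So the change sits directly on an atom that gains a bond.

Here is how a forecaster would argue from the structures alone. The forecaster pictured the cyclopropyl ring as a weak donor that would raise the alkene's filled frontier level a little. It reasoned that this pairing should be the weaker of the two for an unsubstituted nitrone. The forecaster expected the trifluoromethyl group to pull the alkene's empty frontier level down. That should narrow the gap to the nitrone's filled orbital and bring the barrier down. The forecaster assumed that an inductive pull would put little penalty on the path joining O1 to C9. It expected some loss from the fluorines near the oxygen end. The forecaster concluded that the trifluoromethyl member would have the lower barrier, and it guessed a size for the gap.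

Unless something else is named, an energy here is an electronic energy at ωB97M-V/def2-TZVP on geometries from B3LYP-D3(BJ)/def2-SVP in the gas phase, and a barrier is counted from the separated molecules. The blind forecast that the trifluoromethyl member would have the lower barrier holds: the barrier in electronic energy above the separated molecules at ωB97M-V/def2-TZVP//B3LYP-D3(BJ)/def2-SVP in the gas phase for the cyclopropyl member, 12.8 kcal/mol, is higher than that for the trifluoromethyl member, 9.6 kcal/mol. As to the size of the gap, the blind forecast of 1.5 kcal/mol for the gap by which the trifluoromethyl member would lie below the other, both barriers taken in electronic energy above the separated molecules at ωB97M-V/def2-TZVP//B3LYP-D3(BJ)/def2-SVP in the gas phase, came out 1.7 kcal/mol too small, which counts as a hit. Read from one member to the other, the barrier in electronic energy above the separated molecules at ωB97M-V/def2-TZVP//B3LYP-D3(BJ)/def2-SVP in the gas phase of the trifluoromethyl member lies 3.2 kcal/mol below that of the cyclopropyl member.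

Now the two transition states, both endo, each with the reacting atoms in a ring of five atoms. The bond orders are of Wiberg's kind, in the IAO basis, at B3LYP-D3(BJ)/def2-SVP. Start at C9, the atom that carries the group, and its new bond to O1. In the optimised structures, O1-C9 at the transition state of the trifluoromethyl member, 2.15 Å, is shorter than that bond at the transition state of the cyclopropyl member, 2.20 Å. Then comes C5-C7, and with it the progress of both forming bonds; here the two members are about the same in the C5-C7 distance, the mean share of their change in bond order that the two forming bonds have made and the synchronicity, all at the transition state. As for the place of the saddle point along the path, the transition state is early in both members.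

Each path ends in its ring, `C=CCN1CC[C@@H](C2CC2)O1` or `C=CCN1CC[C@@H](C(F)(F)F)O1`. For that end of the step, the reaction energy in electronic energy between the separate, relaxed molecules of the two sides at ωB97M-V/def2-TZVP//B3LYP-D3(BJ)/def2-SVP in the gas phase for the trifluoromethyl member, -37.5 kcal/mol, is lower than that for the cyclopropyl member, -35.7 kcal/mol.

One pair of barriers remains, and the barrier in electronic energy above the separated molecules at B3LYP-D3(BJ)/def2-SVP in the gas phase for the cyclopropyl member, 7.4 kcal/mol, is higher than that for the trifluoromethyl member, 3.2 kcal/mol.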